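`O=[N+]([O-])/[CH:9]=[CH:5]/[CH:6]=[CH2:7].CC(=O)OC[CH:1]=[O:8]`

Note to self, on what "the barrier" means for this step. The nitro group sits directly on C9, at one end of the chain C9, C5, C6, C7, and C7 at the other end is a bare methylene end. In the other partner, C1 carries the acetoxymethyl group and is double-bonded to O8. As drawn: `O=[N+]([O-])/[CH:9]=[CH:5]/[CH:6]=[CH2:7].CC(=O)OC[CH:1]=[O:8]>>CC(=O)OC[C@H:1]1[CH2:7][CH:6]=[CH:5][C@H:9]([N+](=O)[O-])[O:8]1`.

The step drawn here, read from left to right, is a hetero-Diels-Alder reaction of a diene with a heterodienophile.

C7-C1 forms and C9-O8 forms, so a six-membered ring closes with O8 in it. C6-C5 rises to a double bond, while C7-C6, C5-C9 and C1-O8 each drop to a single bond.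

The forecaster reasoned that the nitro group would lower the frontier orbitals of the diene. The forecaster thought the aldehyde moderately electron-poor, and it judged the pairing poorly matched. It expected a barrier a little above that of a well-matched cycloaddition. For the energy of the whole step, the forecaster argued that spending the strong carbonyl bond would make the reaction less favourable than an all-carbon cycloaddition. It expected some stabilisation at the nitro-bearing carbon next to the ring oxygen. The forecaster concluded that the reaction would run downhill overall.

Now the saddle point, the exo one, with the reacting atoms in a ring of six. Energies are given in electronic energy at ωB97M-V/def2-TZVP//B3LYP-D3(BJ)/def2-SVP in the gas phase and a barrier is counted from the separated molecules, unless something else is named. The calculation places it at a barrier of 25.7 kcal/mol above the separated molecules, in electronic energy at ωB97M-V/def2-TZVP//B3LYP-D3(BJ)/def2-SVP in the gas phase. Concerning the climb, the blind forecast of 27.0 kcal/mol for the barrier in electronic energy above the separated molecules at ωB97M-V/def2-TZVP//B3LYP-D3(BJ)/def2-SVP in the gas phase came out 1.3 kcal/mol too high, which counts as a hit.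

Next, the kinds of energy for this one saddle point. Zero-point energy brings a barrier of 28.4 kcal/mol above the separated molecules, in electronic energy with zero-point energy at ωB97M-V/def2-TZVP//B3LYP-D3(BJ)/def2-SVP in the gas phase. The enthalpy of activation is the difference in enthalpy between the transition state and the separated reactants at a given temperature. Here that quantity comes out as a barrier of 27.2 kcal/mol above the separated molecules, in enthalpy at ωB97M-V/def2-TZVP//B3LYP-D3(BJ)/def2-SVP in the gas phase. Going on to free energy yields a barrier of 43.2 kcal/mol above the separated molecules, in free energy (harmonic, 1 atm) at ωB97M-V/def2-TZVP//B3LYP-D3(BJ)/def2-SVP in the gas phase. Treating the low modes after Grimme yields a barrier of 43.5 kcal/mol above the separated molecules, in free energy (low modes after Grimme, 1 atm) at ωB97M-V/def2-TZVP//B3LYP-D3(BJ)/def2-SVP in the gas phase. The other standard state then has a barrier of 41.3 kcal/mol above the separated molecules, in free energy (harmonic, 1 M) at ωB97M-V/def2-TZVP//B3LYP-D3(BJ)/def2-SVP in the gas phase. Its Grimme counterpart stands at a barrier of 41.6 kcal/mol above the separated molecules, in free energy (low modes after Grimme, 1 M) at ωB97M-V/def2-TZVP//B3LYP-D3(BJ)/def2-SVP in the gas phase.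

Now the level of theory. Level after level on the same structures (the saddle point and the minima on both sides, from B3LYP-D3(BJ)/def2-SVP), the barrier in electronic energy above the separated molecules in the gas phase reads 18.4 kcal/mol at B3LYP-D3(BJ)/def2-SVP, 25.1 kcal/mol at B3LYP-D3(BJ)/def2-TZVP, 16.5 kcal/mol at PBE0-D3(BJ)/def2-SVP, 28.0 kcal/mol at ωB97X-D/def2-TZVP and 25.7 kcal/mol at ωB97M-V/def2-TZVP. Taking the geometry's own level as the reference, from B3LYP-D3(BJ)/def2-SVP to B3LYP-D3(BJ)/def2-TZVP//B3LYP-D3(BJ)/def2-SVP the barrier, counted from the separated molecules, rises by 6.7 kcal/mol; both barriers are in electronic energy in the gas phase. Likewise, from B3LYP-D3(BJ)/def2-SVP to PBE0-D3(BJ)/def2-SVP//B3LYP-D3(BJ)/def2-SVP the barrier, counted from the separated molecules, falls by 1.9 kcal/mol; both barriers are in electronic energy in the gas phase. The third comparison: from B3LYP-D3(BJ)/def2-SVP to ωB97X-D/def2-TZVP//B3LYP-D3(BJ)/def2-SVP the barrier, counted from the separated molecules, rises by 9.6 kcal/mol; both barriers are in electronic energy in the gas phase.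

Continuum solvent comes last. At B3LYP-D3(BJ)/def2-SVP, in electronic energy, a conductor-like polarizable continuum model of acetonitrile in place of the gas phase raises the barrier, counted from the separated molecules, by 5.1 kcal/mol. At B3LYP-D3(BJ)/def2-SVP, in electronic energy, the SMD (solvation model based on density) continuum model of acetonitrile in place of the gas phase raises the barrier, counted from the separated molecules, by 4.6 kcal/mol. Then the second solvent: at B3LYP-D3(BJ)/def2-SVP, in electronic energy, a conductor-like polarizable continuum model of toluene in place of the gas phase raises the barrier, counted from the separated molecules, by 2.8 kcal/mol. At B3LYP-D3(BJ)/def2-SVP, in electronic energy, the SMD (solvation model based on density) continuum model of toluene in place of the gas phase raises the barrier, counted from the separated molecules, by 3.0 kcal/mol.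

Last, where the step leads. The path has a -25.0 kcal/mol reaction energy between the minima at the two ends of the path, in electronic energy at ωB97M-V/def2-TZVP//B3LYP-D3(BJ)/def2-SVP in the gas phase. The geometry's own level gives a -20.9 kcal/mol reaction energy between the minima at the two ends of the path, in electronic energy at B3LYP-D3(BJ)/def2-SVP in the gas phase. The step also shows a -33.4 kcal/mol reaction energy between the separate, relaxed molecules of the two sides, in electronic energy at ωB97M-V/def2-TZVP//B3LYP-D3(BJ)/def2-SVP in the gas phase. The blind forecast of -15.0 kcal/mol for the reaction energy in electronic energy between the separate, relaxed molecules of the two sides at ωB97M-V/def2-TZVP//B3LYP-D3(BJ)/def2-SVP in the gas phase came out 18.4 kcal/mol too high.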